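A: Start with what the forecaster could see. It had the two drawn structures, `N#[N+][C:9]([C:8]#N)=[CH:6][O-:3]` and `N#[C:8][O:3][CH:6]=[C:9]=[N+]=[N-]`, the list of bonds that change, and the method and medium. It had no energy, no geometry and no bond order from any calculation.

B: Then read me the structures.

A: In the reactant C9 carries three things: the diazonium group, the cyano group through C8, and a double bond to C6. C6 bears one hydrogen and the oxide O3, which holds the formal negative charge. In the product the cyano group hangs on O3, and C9 is the middle carbon of a cumulated chain ending in the two nitrogens.

B: So the cyano carbon walks from one end of a three-atom unit to the other.

A: Yes. C8-O3 forms and C8-C9 breaks. The reacting atoms C8, C9, C6 and O3 close a ring of four atoms at the transition state.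

B: How did the forecaster get from there to a barrier?

A: The forecaster pictured the cyano carbon bridging both ends of the unit in a four-membered arrangement. It reasoned, mistakenly, that the diazonium group should welcome the departure of a carbanion-like fragment from C9, when that group instead stabilizes negative charge left on C9. It thought that the oxide should attack the cyano carbon readily. The forecaster held that even with such push and pull the migrating carbon would have to rehybridize, and that this would keep a certain cost in place.

B: And the position of the saddle point?

A: The forecaster argued that a reactant drawn with separated charges should give way to a neutral product with release of energy, a mistaken contrast, since both are neutral overall and both are drawn with formal charges. From that it expected an early transition state. The breaking bond would be only moderately stretched, and the forming bond should still be long.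

B: Fine. Geometry before energies. What does the four-membered ring look like?

A: The calculation gives lengths of 1.51 Å for C8-O3 and 1.74 Å for C8-C9 at the transition state. For reference, it gives C8-C9 at 1.42 Å at the reactant end of the path, and C8-O3 at 1.30 Å at the product end of the path.

B: What moves in the imaginary mode?

A: The saddle point has a single imaginary frequency of 499i cm-1. Within that mode, C8-O3 makes up 50% of the stretching of the two forming and breaking bonds in the imaginary mode, and C8-C9 makes up 50% of the stretching of the two forming and breaking bonds in the imaginary mode.

B: I would like bond orders, but tell me which kind.

A: For what comes next, bond orders are Wiberg bond orders in the IAO basis and charges are IAO charges, at B3LYP-D3(BJ)/def2-SVP. The calculation finds a C8-O3 bond order of 0.74 at the transition state and a C8-C9 bond order of 0.60.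

B: And as progress along each bond's own change?

A: C8-O3 stands at 66% of its change in bond order, and C8-C9 stands at 46% of its change in bond order. On average the two forming and breaking bonds stand at 56% of their change in bond order. The calculation also gives a synchronicity of 0.82 at the transition state, and along the path the bonds change in one stage.

B: What about the two bonds of the backbone?

A: There the calculation gives a C9-C6 bond order of 1.47 at the transition state and a C6-O3 bond order of 1.25.

B: Does charge shift on the migrating carbon and its two partners?

A: On the oxygen the calculation gives a charge of -0.36 e on O3 at the reactant end of the path and a charge of -0.27 e on O3 at the transition state. On the cyano carbon it gives a charge of 0.12 e on C8 at the reactant end of the path and a charge of 0.21 e on C8 at the transition state. On the carbon being left it gives a charge of -0.14 e on C9 at the reactant end of the path and a charge of -0.18 e on C9 at the transition state.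

B: Now the energies. State the convention.

A: Throughout, energies are given in electronic energy at ωB97M-V/def2-TZVP//B3LYP-D3(BJ)/def2-SVP in the gas phase, unless something else is named, and a barrier is counted from the minimum at the reactant end of the path. For the climb to the four-membered saddle point the calculation gives a barrier of 73.3 kcal/mol in electronic energy above the minimum at the reactant end of the path at ωB97M-V/def2-TZVP//B3LYP-D3(BJ)/def2-SVP in the gas phase.

B: And across the whole step?

A: The calculation gives a reaction energy of 43.9 kcal/mol in electronic energy between the minima at the two ends of the path at ωB97M-V/def2-TZVP//B3LYP-D3(BJ)/def2-SVP in the gas phase. At this level the step is uphill, so the forecast of a release of energy does not hold.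

B: Then take the guesses one at a time. The forming bond.

A: The blind forecast of 2.05 Å for C8-O3 at the transition state came out 0.54 Å too long.

B: The breaking bond.

A: The forecast of 1.90 Å for C8-C9 came out 0.16 Å too long.

B: Where the saddle point lies.

A: The blind forecast that the transition state would be early does not hold: the saddle point is central.

B: And the height.

A: The blind forecast of 22.0 kcal/mol for the barrier in electronic energy above the minimum at the reactant end of the path at ωB97M-V/def2-TZVP//B3LYP-D3(BJ)/def2-SVP in the gas phase came out 51.3 kcal/mol too low.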